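`[H]/[C-:7]=[NH+:5]/[C:8](=O)CC(N)O`

Two bonds carry this rearrangement: C8-C7 forms and C8-N5 breaks. In the reactant `[H]/[C-:7]=[NH+:5]/[C:8](=O)CC(N)O`, the acyl carbon C8 is attached to N5, which bears a hydrogen and a formal positive charge, and N5 is joined by a drawn double bond to C7, a carbon with one hydrogen and a formal negative charge. In the product `[H]/[N:5]=[CH:7]/[C:8](=O)CC(N)O`, the same acyl carbon is attached to C7, and N5 keeps only its hydrogen and its double bond to C7. Both formal charges are gone. The remainder of the chain, a methylene group and a carbon that carries an amino group and a hydroxyl group, is drawn identically on both sides of the arrow. The acyl group thus moves from one atom to its direct neighbour, and the three reacting atoms C8, N5 and C7 form a three-membered ring at the transition state.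

The drawn structures leave several matters open. Where do the atoms stand at the two ends of the stretch in which the bonds change? How high is the barrier, and where on that stretch does the transition state lie? Does the new bond to C7 develop in step with the loss of the bond to N5, or does one of the two go ahead of the other?

Two conventions are needed for what comes next. For the energies, the level is B3LYP-D3(BJ)/def2-SVP in the gas phase and the energies are given in electronic energy, unless something else is named; a barrier is counted from the minimum at the reactant end of the path. For the bonding, the bond orders are of Wiberg's kind, in the IAO basis.

At the reactant end, the quantities to look at are the distance between C8 and C7, which are separated by N5 in the drawn structure, and the state of the bond that still holds the acyl group on nitrogen. The calculation places the molecule as follows: 1% into the stretch of the path in which the bonds change, the electronic energy at B3LYP-D3(BJ)/def2-SVP in the gas phase stands at 9.1 kcal/mol above the minimum at the reactant end of the path; C8-C7 is 2.33 Å long (bond order 0.05), C8-N5 is 1.46 Å long (0.93).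

The next thing to settle is the position of the energy maximum. According to the calculation, the transition state comes at 54% of the stretch of the path in which the bonds change. For the height of that maximum the calculation gives a barrier in electronic energy above the minimum at the reactant end of the path at B3LYP-D3(BJ)/def2-SVP in the gas phase that comes to 27.5 kcal/mol. A single-point evaluation on the same geometries gives a barrier in electronic energy above the minimum at the reactant end of the path at ωB97M-V/def2-TZVP//B3LYP-D3(BJ)/def2-SVP in the gas phase that comes to 28.6 kcal/mol.

On the question of sequence within the three-membered ring, the calculation finds that along the path C8-N5 lags behind C8-C7.

What remains is the product end, where the same two distances and bond orders are to be read again, along with the energy relative to the starting minimum. There the calculation gives this state of the molecule: 99% into the stretch of the path in which the bonds change, the electronic energy at B3LYP-D3(BJ)/def2-SVP in the gas phase stands at -10.7 kcal/mol above the minimum at the reactant end of the path; C8-C7 is 1.49 Å long (bond order 0.94), C8-N5 is 2.07 Å long (0.09).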